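`C[B:8](C)[C:7](C)(C)[C:3](C(F)F)=[O:1]`

C7 carries two methyl groups, the boron B8 and the carbonyl carbon C3. B8 carries two methyl groups of its own besides its bond to C7. C3 bears the difluoromethyl group and is double-bonded to O1. Written out, the reaction is `C[B:8](C)[C:7](C)(C)[C:3](C(F)F)=[O:1]>>C[B:8](C)[O:1][C:3](C(F)F)=[C:7](C)C`. As drawn, from left to right, this step is a 1,3-shift of boron from carbon to oxygen in an alpha-boryl ketone.

Which bonds change? B8-O1 forms and B8-C7 breaks. C3-O1 drops to a single bond and C7-C3 rises to a double bond.

What would one foresee from these structures alone? The forecaster pictured O1 leaning over to give a lone pair into the empty orbital on B8. A cyclic arrangement of B8, C7, C3 and O1 should then carry the boron across. The forecaster expected B8-O1 to lead and B8-C7 to follow, because a lone pair would make the new bond with nothing broken first. It concluded that all of this should happen in a single concerted event. The forecaster reasoned that a weak boron-carbon bond would be traded for a strong boron-oxygen bond, and that the transition state should therefore be early. The forecaster thought that the difluoromethyl group on C3 would weaken O1 as a donor, and it judged that the bond trade would outweigh this in setting the barrier.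

Now the path itself, from the reactant end. In what follows, energies are given in electronic energy at B3LYP-D3(BJ)/def2-SVP in the gas phase and a barrier is counted from the minimum at the reactant end of the path, unless something else is named. Throughout, the bond orders are of Wiberg's kind, in the IAO basis and the charges are IAO charges.

Where do B8, O1 and C7 stand on the climb? Once 25% of the stretch of the path in which the bonds change lies behind, the electronic energy at B3LYP-D3(BJ)/def2-SVP in the gas phase has come to 10.4 kcal/mol above the minimum at the reactant end of the path; B8-O1 measures 1.79 Å (bond order 0.47), B8-C7 measures 1.72 Å (0.74).

Where does the transition state lie? The transition state lies at 35% of the stretch of the path in which the bonds change. The blind forecast that the transition state would be early does not hold: the two forming and breaking bonds have made 47% of their change in bond order at the transition state, on average: by that measure (under 40% early, over 60% late) it is central; where it lies on the way, in per cent of the stretch, is another measure.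

How high is this saddle point? The calculation gives an 11.2 kcal/mol barrier at ωB97M-V/def2-TZVP//B3LYP-D3(BJ)/def2-SVP in the gas phase, in electronic energy, above the minimum at the reactant end of the path. The path itself shows an 11.7 kcal/mol barrier at B3LYP-D3(BJ)/def2-SVP in the gas phase, in electronic energy, above the minimum at the reactant end of the path. The blind forecast of 12.0 kcal/mol for the barrier in electronic energy above the minimum at the reactant end of the path at B3LYP-D3(BJ)/def2-SVP in the gas phase was 0.3 kcal/mol too high, which counts as a hit.

Do B8-O1 and B8-C7 change together or one after the other? At the transition state, B8-C7 is less advanced than B8-O1. Along the path, B8-O1 has made half of its change by 32% of the stretch of the path in which the bonds change, and B8-C7 has made half of its change by 39% of that stretch. The blind forecast that B8-O1 would change before B8-C7 along the path has the numbers leaning in its favour: they put B8-O1 ahead, though not by enough on every measure for a firm call.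

In how many stages does the path run? The forecast that the path would run in one stage holds: the path has a single stage.

Past the saddle point, the atoms to watch are again B8, O1 and C7. Once 98% of the stretch of the path in which the bonds change lies behind, the electronic energy at B3LYP-D3(BJ)/def2-SVP in the gas phase has come to 15.1 kcal/mol below the minimum at the reactant end of the path; B8-O1 measures 1.40 Å (bond order 1.07), B8-C7 measures 2.85 Å (0.02).

The point at 98% of that stretch is not the path's end: its energy stands 12.2 kcal/mol above the minimum at the product end of the path. The whole step carries a reaction energy of -27.3 kcal/mol at B3LYP-D3(BJ)/def2-SVP in the gas phase, in electronic energy, between the minima at the two ends of the path.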